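On the left of `C[C:5](=[O:8])[O:3][C@@H:7](c1ccoc1)[CH3:4]>>C[C:5]([OH:8])=[O:3].c1cc([CH:7]=[CH2:4])co1`, C7 carries the ester oxygen O3, a furan ring, and the methyl carbon C4, which bears H4. O3 is bonded to C5, and C5 carries the carbonyl oxygen O8 and a second methyl group.

Which bonds must change? H4-O8 forms, while H4-C4 and C7-O3 break. C4-C7 rises to a double bond, O3-C5 rises to a double bond, and C5-O8 drops to a single bond. At the transition state the reacting atoms form a ring of six atoms.

The step drawn here, read from left to right, is an ester pyrolysis (syn elimination of an acid from a carboxylic or carbonic ester).

What might the structures alone suggest for the energy? The forecaster reasoned that the furan ring would delocalize partial positive charge at C7 as C7-O3 lengthened. It reasoned that a secondary carbon should bear that charge better than a primary one. The forecaster expected a barrier beneath that of a simple alkyl acetate.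

How high is the saddle point? Barriers are counted from the reactant at its lowest located minimum; unless something else is named they are given in electronic energy, in the gas phase, at ωB97M-V/def2-TZVP//B3LYP-D3(BJ)/def2-SVP. The calculation places it at a barrier of 48.4 kcal/mol in electronic energy above the reactant at its lowest located minimum at ωB97M-V/def2-TZVP//B3LYP-D3(BJ)/def2-SVP in the gas phase. The blind forecast of 42.0 kcal/mol for the barrier in electronic energy above the reactant at its lowest located minimum at ωB97M-V/def2-TZVP//B3LYP-D3(BJ)/def2-SVP in the gas phase was 6.4 kcal/mol too low.

What happens to that number in other kinds of energy? Vibrations enter next, with a barrier of 43.9 kcal/mol in electronic energy with zero-point energy above the reactant at its lowest located minimum at ωB97M-V/def2-TZVP//B3LYP-D3(BJ)/def2-SVP in the gas phase. Enthalpy comes then, at a barrier of 44.0 kcal/mol in enthalpy above the reactant at its lowest located minimum at ωB97M-V/def2-TZVP//B3LYP-D3(BJ)/def2-SVP in the gas phase. The free energy comes out as a barrier of 42.7 kcal/mol in free energy (harmonic, 1 atm) above the reactant at its lowest located minimum at ωB97M-V/def2-TZVP//B3LYP-D3(BJ)/def2-SVP in the gas phase.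

Grimme's treatment of low modes gives each vibration an entropy between that of a harmonic oscillator and that of a free rotor, closer to the rotor the softer the vibration, while zero-point energy and enthalpy stay harmonic. This treatment yields a barrier of 43.5 kcal/mol in free energy (low modes after Grimme, 1 atm) above the reactant at its lowest located minimum at ωB97M-V/def2-TZVP//B3LYP-D3(BJ)/def2-SVP in the gas phase. The change of standard state brings a barrier of 42.7 kcal/mol in free energy (harmonic, 1 M) above the reactant at its lowest located minimum at ωB97M-V/def2-TZVP//B3LYP-D3(BJ)/def2-SVP in the gas phase and a barrier of 43.5 kcal/mol in free energy (low modes after Grimme, 1 M) above the reactant at its lowest located minimum at ωB97M-V/def2-TZVP//B3LYP-D3(BJ)/def2-SVP in the gas phase.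

What do other levels give on the same structures? Keeping the structures of the saddle point and of the minima on both sides as B3LYP-D3(BJ)/def2-SVP gave them, the barrier in electronic energy above the reactant at its lowest located minimum in the gas phase is 42.4 kcal/mol at B3LYP-D3(BJ)/def2-SVP, 40.4 kcal/mol at B3LYP-D3(BJ)/def2-TZVP, 44.0 kcal/mol at PBE0-D3(BJ)/def2-TZVP, 47.1 kcal/mol at ωB97X-D/def2-TZVP and 48.4 kcal/mol at ωB97M-V/def2-TZVP. With the basis set changed alone, set against B3LYP-D3(BJ)/def2-SVP, B3LYP-D3(BJ)/def2-TZVP//B3LYP-D3(BJ)/def2-SVP lowers the barrier, counted from the reactant at its lowest located minimum, by 2.0 kcal/mol, both in electronic energy in the gas phase. With the functional changed as well, set against B3LYP-D3(BJ)/def2-SVP, PBE0-D3(BJ)/def2-TZVP//B3LYP-D3(BJ)/def2-SVP raises the barrier, counted from the reactant at its lowest located minimum, by 1.6 kcal/mol, both in electronic energy in the gas phase. In a further comparison, set against B3LYP-D3(BJ)/def2-SVP, ωB97X-D/def2-TZVP//B3LYP-D3(BJ)/def2-SVP raises the barrier, counted from the reactant at its lowest located minimum, by 4.7 kcal/mol, both in electronic energy in the gas phase.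

Where does the step lead? The forecaster expected a new double bond conjugated to the furan ring. It reasoned that trading a carbon-oxygen and a carbon-hydrogen bond for an oxygen-hydrogen bond and the pi bond would leave the reaction mildly uphill.

The path ends at a reaction energy of 9.1 kcal/mol in electronic energy between the minima at the two ends of the path at ωB97M-V/def2-TZVP//B3LYP-D3(BJ)/def2-SVP in the gas phase. The geometry's own level has a reaction energy of 8.4 kcal/mol in electronic energy between the minima at the two ends of the path at B3LYP-D3(BJ)/def2-SVP in the gas phase. The two products, once apart, show a reaction energy of 17.5 kcal/mol in electronic energy between the separate, relaxed molecules of the two sides at ωB97M-V/def2-TZVP//B3LYP-D3(BJ)/def2-SVP in the gas phase. The blind forecast of 9.0 kcal/mol for the reaction energy in electronic energy between the separate, relaxed molecules of the two sides at ωB97M-V/def2-TZVP//B3LYP-D3(BJ)/def2-SVP in the gas phase was 8.5 kcal/mol too low.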